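A forecaster working ahead of the calculation could see the two structures, the bonds that change, the level and the medium; it could see no computed number. The step as drawn is `c1ccc([S:3][O:7][CH2:5][C:9]#[C:6]C2CCC2)cc1>>c1ccc([S@@:3]([C:6](C2CCC2)=[C:9]=[CH2:5])=[O:7])cc1`. The step drawn here, read from left to right, is a [2,3]-sigmatropic rearrangement of a propargylic sulfenate to an allenyl sulfoxide. In the reactant, S3 bears the phenyl group and is bonded to O7. O7 is bonded to the methylene carbon C5, C5 is bonded to C9, and C9 is joined by a triple bond to C6, which carries the cyclobutyl group. To reach the product, C6-S3 forms and C5-O7 breaks. In the drawn product, C9-C5 and O7-S3 are double bonds, and C6-C9 is a double bond in place of the triple bond. S3, O7, C5, C9 and C6 are the atoms that form a ring of five at the transition state.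

The forecaster reasoned that no charges need to separate, that electrons move around a closed loop and that the geometry is already preorganized. It concluded that these features should keep the barrier down. The forecaster judged the sulfur-oxygen double bond of the sulfoxide to be much stronger than the weak single bond of the sulfenate. It expected the change from alkyne to allene to cost relatively little. The forecaster inferred that the step should run strongly downhill, and that the transition state should therefore lie early. At that point the carbon-oxygen bond should be only moderately stretched. The carbon-sulfur bond should still be long, and the alkyne should be just starting to bend toward an allene.

Unless something else is named, an energy here is an electronic energy at PBE0-D3(BJ)/def2-SVP on geometries from B3LYP-D3(BJ)/def2-SVP in the gas phase and a barrier is counted from the minimum at the reactant end of the path. For the climb to the saddle point, the calculation arrives at a barrier that comes to 25.3 kcal/mol in electronic energy above the minimum at the reactant end of the path at PBE0-D3(BJ)/def2-SVP//B3LYP-D3(BJ)/def2-SVP in the gas phase. The blind forecast of 14.0 kcal/mol for the barrier in electronic energy above the minimum at the reactant end of the path at PBE0-D3(BJ)/def2-SVP//B3LYP-D3(BJ)/def2-SVP in the gas phase turned out 11.3 kcal/mol too low. The step as a whole carries a 9.6 kcal/mol reaction energy in electronic energy between the minima at the two ends of the path at PBE0-D3(BJ)/def2-SVP//B3LYP-D3(BJ)/def2-SVP in the gas phase. The path has a single stage.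

Geometry comes next, starting with the bond that forms. The product holds C6-S3 at 1.86 Å at the product end of the path. The optimised saddle point has C6-S3 at 2.38 Å at the transition state. The forecast of 2.45 Å for C6-S3 turned out 0.07 Å too long, which counts as a hit. The bond that breaks appears in the reactant as C5-O7 at 1.44 Å at the reactant end of the path. The saddle-point geometry shows C5-O7 at 2.07 Å at the transition state. The forecast of 1.95 Å for C5-O7 turned out 0.12 Å too short, which counts as a hit.

Lengths alone leave open how the electrons are shared out along the ring. By bond order is meant the Wiberg bond order in the IAO basis, by charge the IAO charge, at B3LYP-D3(BJ)/def2-SVP. The two bonds on the drawn list appear as C6-S3 with a bond order of 0.34 at the transition state and C5-O7 with a bond order of 0.35. Around the ring stand C9-C5 with a bond order of 1.50, O7-S3 with a bond order of 1.17 and C6-C9 with a bond order of 2.29.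

Charges on the ring atoms can be read in pairs. The sulfur atom has 0.39 e on S3 at the reactant end of the path and 0.73 e on S3 at the transition state. The oxygen atom has -0.50 e on O7 at the reactant end of the path and -0.69 e on O7 at the transition state. The methylene carbon has -0.05 e on C5 at the reactant end of the path and -0.17 e on C5 at the transition state.

How far have the bonds come along the path? C6-S3 has covered 43% of the way to its product bond order, and C5-O7 has covered 63% of the way to its product bond order. On average the two forming and breaking bonds stand at 53% of their change in bond order. The blind forecast that the transition state would be early does not hold: the transition state is central. The def2-SVP basis is too small for the bonds of oxidised sulfur. This step's reaction energy is better taken from ωB97M-V/def2-TZVP, which on the same geometries gives +1.7 kcal/mol. By experiment this kind of rearrangement runs downhill, even where a calculation makes it uphill: in solution, propargylic sulfenates as a rule turn wholly into the allenyl sulfoxides.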